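`C/[CH:8]=[C:5](O)\[C:7](N)=[CH:9]\N`

Both members contain the same chain of four carbons, C8, C5, C7 and C9, drawn for the amino member as `C/[CH:8]=[C:5](O)\[C:7](N)=[CH:9]\N` and for the methyl member as `C/[CH:9]=[C:7](N)/[C:5](O)=[CH:8]\C`. C5 bears a hydroxyl group and C7 an amino group in both, and C8 bears a methyl group in both. The ring closes when the C8-C9 bond forms, giving a ring of four atoms. C5-C7 rises to a double bond. C5-C8 drops to a single bond. C7-C9 drops to a single bond. The one change sits on C9, an atom that receives the new bond: an amino group in one member, a methyl group in the other.

From the structures alone, the forecaster reasoned that a methyl group on this terminus would act almost as a spectator. It reasoned that a terminal amino group would be conjugated with the whole open chain and would stabilize the reactant. The forecaster expected that this stabilization would be lost once the terminus becomes tetrahedral, and that the transition state would keep only part of it. Some compensation from lone-pair donation toward the new bond was expected, but the forecaster judged that it would not cancel the loss. The amino member should then have the longer climb, by an amount the forecaster expected to be limited.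

On conventions, unless something else is named, an energy here is an electronic energy at ωB97M-V/def2-TZVP on geometries from B3LYP-D3(BJ)/def2-SVP in the gas phase, and a barrier is counted from the minimum at the reactant end of the path. The calculation gives the effect of the change directly: the barrier in electronic energy above the minimum at the reactant end of the path at ωB97M-V/def2-TZVP//B3LYP-D3(BJ)/def2-SVP in the gas phase of the amino member lies 7.5 kcal/mol below that of the methyl member. On the order of the two barriers, the blind forecast that the methyl member would have the lower barrier does not hold: the barrier in electronic energy above the minimum at the reactant end of the path at ωB97M-V/def2-TZVP//B3LYP-D3(BJ)/def2-SVP in the gas phase for the methyl member, 43.6 kcal/mol, is higher than that for the amino member, 36.1 kcal/mol. On its size, the blind forecast of 3.0 kcal/mol for the gap by which the methyl member would lie below the other, both barriers taken in electronic energy above the minimum at the reactant end of the path at ωB97M-V/def2-TZVP//B3LYP-D3(BJ)/def2-SVP in the gas phase, came out 10.5 kcal/mol too large.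

The new bond at the substituted terminus is the one to ask about at the saddle point. Here bond orders are Wiberg bond orders in the IAO basis, at B3LYP-D3(BJ)/def2-SVP. According to the calculation, the share of its change in bond order that C9-C8 has made at the transition state of the amino member, 48%, is smaller than the share of its change in bond order that C8-C9 has made at the transition state of the methyl member, 55%. As for position along the path, the transition state is central in both members. The remaining question is where each step ends, and the calculation finds that the reaction energy in electronic energy between the minima at the two ends of the path at ωB97M-V/def2-TZVP//B3LYP-D3(BJ)/def2-SVP in the gas phase for the methyl member, 8.0 kcal/mol, and that for the amino member, 7.9 kcal/mol, are about the same.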